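Notes on one step: `CC[C@H:8]([CH:5]=[CH2:1])[O:4][C:2](C(Cl)(Cl)Cl)=[NH:7]>>CC/[CH:8]=[CH:5]/[CH2:1][NH:7][C:2](C(Cl)(Cl)Cl)=[O:4]`.

The forecaster reasoned that trading an imidate for an amide and a terminal alkene for an internal one should give a large driving force. It reasoned that such a step should have a transition state resembling the reactant, and it concluded that the transition state would be early.

As drawn, from left to right, this step is a [3,3]-sigmatropic rearrangement of an allylic imidate to an amide (the Overman type).

Now the drawing, atom by atom, so I can rebuild this later. In the reactant, C8 carries the ethyl group and is bonded to O4 and to C5. C5 is doubly bonded to C1, a methylene end. O4 is joined to C2, which carries the trichloromethyl group and the double bond to N7. In the product, C1 is bonded to N7, C2 is doubly bonded to O4, and C8 and C5 share a trans double bond. Read across the arrow, N7-C1 forms and O4-C8 breaks. C2-O4 rises to a double bond and N7-C2 drops to a single bond. C8-C5 rises to a double bond and C5-C1 drops to a single bond. Going round O4, C2, N7, C1, C5 and C8 gives a ring of six atoms.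

Back to the forecaster, who went on from the substituents. The forecaster argued that the trichloromethyl group should pull electron density from C2 and make the imidate oxygen a poorer donor, which should weaken O4-C8. It expected the ethyl group on C8 to stabilise partial positive charge there as the bond stretched. The forecaster judged that both effects should ease the loss of O4-C8. The forecaster pictured a transition state in which the breaking bond would be stretched while the forming bond would still be long. It guessed a distance for each of the two bonds. For the barrier it guessed a single figure; it thought the trichloromethyl and ethyl groups should keep that figure from being higher.

Now the calculation. At the saddle point the six reacting atoms lie in a chair, as in the chair form of cyclohexane. The optimised saddle point has a single imaginary frequency of 361i cm-1.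

Next, the energies. For everything below, the setting, unless another is named: electronic energy, ωB97M-V/def2-TZVP//B3LYP-D3(BJ)/def2-SVP, the gas phase, with a barrier measured from the minimum at the reactant end of the path. The whole step comes to a reaction energy of -15.7 kcal/mol at ωB97M-V/def2-TZVP//B3LYP-D3(BJ)/def2-SVP in the gas phase, in electronic energy, between the minima at the two ends of the path.

How high is the climb? It comes out as a 33.7 kcal/mol barrier at ωB97M-V/def2-TZVP//B3LYP-D3(BJ)/def2-SVP in the gas phase, in electronic energy, above the minimum at the reactant end of the path. The blind forecast of 26.0 kcal/mol for the barrier in electronic energy above the minimum at the reactant end of the path at ωB97M-V/def2-TZVP//B3LYP-D3(BJ)/def2-SVP in the gas phase came out 7.7 kcal/mol too low.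

Then the two bonds that actually change partners, starting on the oxygen side. The reactant has O4-C8 measuring 1.45 Å at the reactant end of the path. The optimised saddle point has O4-C8 measuring 2.01 Å at the transition state. The forecast of 1.95 Å for O4-C8 came out 0.06 Å too short, which counts as a hit.

On the nitrogen side, the finished amide has N7-C1 measuring 1.45 Å at the product end of the path. The saddle point itself shows N7-C1 measuring 2.25 Å at the transition state. The forecast of 2.25 Å for N7-C1 came out exactly right, which counts as a hit.

Lengths alone leave the electrons out, so bond orders and charges come next. For these, by bond order is meant the Wiberg bond order in the IAO basis, by charge the IAO charge, at B3LYP-D3(BJ)/def2-SVP. The ring carries an N7-C1 bond order of 0.27 at the transition state and an O4-C8 bond order of 0.34. Around C2, the ring has a C2-O4 bond order of 1.38 and an N7-C2 bond order of 1.58. Along the three-carbon chain, the computed structure has a C8-C5 bond order of 1.36 and a C5-C1 bond order of 1.56.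

The nitrogen end of the new bond carries -0.48 e on N7 at the reactant end of the path and -0.45 e on N7 at the transition state. Its carbon end carries -0.27 e on C1 at the reactant end of the path and -0.15 e on C1 at the transition state.

As for the motion across the saddle point, N7-C1 makes up 54% of the stretching of the two forming and breaking bonds in the imaginary mode, and O4-C8 makes up 46% of the stretching of the two forming and breaking bonds in the imaginary mode.

Last question: where on the path does the saddle point sit? N7-C1 stands at 27% of its change in bond order at the transition state, and O4-C8 stands at 61% of its change in bond order. The two forming and breaking bonds have made 44% of their change in bond order on average. The blind forecast that the transition state would be early does not hold: the transition state is central.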